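`[cH:4]1[c:6]([c:1]2[cH:5]nn(c2nc1)-c1ccc(cc1)F)-[c:9]1[cH:2]nc[cH:3][c:10]1[NH2:7]`

A pyrazole ring fused to a pyridine ring bears a fluorophenyl group on a nitrogen of the five-membered ring, and the six-membered ring of this bicycle is joined at C6 by a single bond to C9 of a second pyridine ring, which carries an amino group on C10. The fluorophenyl group stands at the far side of the bicycle from that bond. The structure reads `[cH:4]1[c:6]([c:1]2[cH:5]nn(c2nc1)-c1ccc(cc1)F)-[c:9]1[cH:2]nc[cH:3][c:10]1[NH2:7]`, and the moving part is the bond C9-C6. What happens here is a rotation around the bond linking two aromatic rings, through the flat form. Next to the axis, C1 belongs to a fused ring, C4 bears a hydrogen, C10 bears an amino group and C2 bears a hydrogen. Going through the plane brings C10 past C4 and C2 past C1. A neural network potential named OrbMol v2 yielded both energies and geometries.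

The forecaster judged the barrier from the contacts that each flat form had to accommodate at once. The amino group on C10 pressed against H4 on C4 was taken as the main clash, although the amino nitrogen was thought able to pyramidalise and tilt its hydrogens away. On the other edge, H2 on C2 faced C1 and, beyond it, H5 on the five-membered ring, a contact considered milder than in a naphthalene, as the five-membered ring splayed H5 outward, yet worse than a plain pair of neighbouring hydrogens. This passage was held to be the easier of the pair, with in-plane bending and a slight stretch of the bond between the rings giving relief, and with conjugation adding a small stabilisation. The barrier was accordingly placed a little above that of a biphenyl with an amino group beside the axis. For the start, the forecaster pictured the rings as well twisted, beyond a simple biphenyl on account of the flanking contacts, while some conjugation and a weak contact of an amino hydrogen with the pi face of the fused ring held the angle short of perpendicular.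

The twist about C9-C6 is about 50° at the start, 5° at the saddle point and about 50° at the end. The guess for the twist at the start, 56°, lay about 6° too wide. Energies are gas-phase electronic energy, measured from the starting minimum. The calculation shows a climb of 11.0 kcal/mol to the saddle point. One initial conformer underlies the barrier. The forecast of 8.0 kcal/mol for the barrier proved 3.0 kcal/mol too low. End minus start is 0.1 kcal/mol, too little to call one the lower. The potential aims to copy ωB97M-V with def2-TZVPD. Of the hydrogens concerned, H7 sits on N7 of the amino group, H4 on C4, H2 on C2 and H5 on the five-membered ring. On the edge where C10 faces C4, the closest contact at the transition state is H7···H4 at 1.78 Å, and where C2 passes C1, H2···H5 closes to 1.82 Å in the transition structure. At the transition state the torsion C10-C9-C6-C1 comes to 174°. The angle C10-C9-C6 moves from 123° at the start to 126° in the transition state and to 122° at the end. C9-C6 passes from 1.48 Å through 1.49 Å in the transition structure to 1.48 Å. A turn about N7-C10 comes with the motion. The passage with C10 facing C1 was not computed.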